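Amino and methoxy groups sit on two of the reacting carbons in the step as drawn, `C/[CH:6]=[C:3](\N)[CH3:1].[H]/[N:4]=[CH:9]/OC>>CO[CH:9]([NH2:4])[CH:6](C)[C:3](N)=[CH2:1]`. The steps of its class are taken from two public data sets and computed anew: those in which the same pattern of bonds between the same elements forms, breaks and changes in order.

The enamine has its carbon-carbon double bond between C3 and C6. C3 bears the amino group and the methyl carbon C1, and it bears no hydrogen. C6 bears a hydrogen and another methyl group. H1 is one of the three hydrogens on C1. The partner is a methyl imidate of formic acid, with its carbon-nitrogen double bond between C9 and N4. C9 bears a hydrogen and the methoxy group, and N4 bears one hydrogen. Neither molecule carries a formal charge.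

Two bonds form in this step, C9-C6 and N4-H1, and one breaks, C1-H1. C3-C6 drops to a single bond, C1-C3 rises to a double bond, and C9-N4 drops to a single bond. The new carbon-carbon bond therefore joins the methoxy-bearing carbon of the imidate to the alkene carbon of the enamine that lacks the amino group, while H1 passes from C1 to N4. At the saddle point the reacting atoms form a ring of six atoms: C9, C6, C3, C1, H1 and N4. The amino group on C3, the methoxy group on C9 and the methyl group on C6 keep their bonds through the step.

In the product, C9 bears the methoxy group, a hydrogen, C6 and an amino group built on N4. C6 bears its methyl group, a hydrogen, C9 and C3. C3 retains its amino group and now carries C1 as a methylene end. C6 and C9 each bear four different groups, and the product as drawn specifies no configuration at either.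

Both barriers are electronic energies in the gas phase, counted from the separated molecules, on geometries from B3LYP-D3(BJ)/def2-SVP. From B3LYP/def2-SVP to B3LYP-D3(BJ)/def2-SVP this step's barrier goes from 33.9 kcal/mol to 25.8 kcal/mol: by -8.1 kcal/mol. The class's own record, 52 steps computed alike: a median move of -6.9 kcal/mol, eight of ten from -8.7 kcal/mol to -5.7 kcal/mol: this step lies inside that span. In eight of ten or more of these steps the class's median, added to the barrier at B3LYP/def2-SVP, gave the barrier at B3LYP-D3(BJ)/def2-SVP to within 1.8 kcal/mol: on a next step of the class computed alike allow for that much. For this step the sum is 27.0 kcal/mol and the barrier at B3LYP-D3(BJ)/def2-SVP 25.8 kcal/mol: 1.2 kcal/mol apart, within the allowance; with nothing added the two barriers lie 8.1 kcal/mol apart; this step is itself among the 52 steps counted.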